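Looking at `c1ccc([C:5]([CH:2]=[C:1]=[O:4])=[O:9])cc1.COC[CH:8]=[O:3]>>COC[C@H:8]1[O:9][C:5](c2ccccc2)=[CH:2][C:1](=[O:4])[O:3]1`, the forecaster thought of one motion that closes a ring. The step drawn here, read from left to right, is a [4+2] cycloaddition of an alpha-oxoketene with a carbonyl compound to a 1,3-dioxin-4-one. Partner A is `[O:4]=[C:1]=[CH:2][C:5](=[O:9])c1ccccc1`, which bears C1, C2, O4, C5 and O9, and partner B is `COC[CH:8]=[O:3]`, which bears O3 and C8.

Read off the drawing, O9-C8 and C1-O3 are the two bonds that form. The ring of the product holds six atoms: C8, O9, C5, C2, C1 and O3. O9-C5 drops to a single bond, C5-C2 rises to a double bond, and C2-C1 drops to a single bond. C8-O3 drops to a single bond as well. Partner A carries a phenyl group on C5, and its C2 bears one hydrogen between the ketone carbon C5 and the ketene carbon C1. Partner B is an aldehyde whose carbon C8 bears a hydrogen and the methoxymethyl group. In the product, C8 is a stereocentre that bears both ring oxygens.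

The forecaster reasoned that O9, C5, C2 and C1 would act as one conjugated unit of four atoms, with the aldehyde double bond as the two-atom partner. It expected both new bonds to form in one concerted but lopsided motion. The forecaster thought C1 the most electrophilic site, and it reasoned that the conjugated benzoyl carbonyl would add to that. It expected O3 to attack C1 first, and it expected C1-O3 to be well along at the transition state. The forecaster thought O9 would turn nucleophilic only as electron density flowed through the conjugated chain. It judged C8 a modest electrophile, and it expected O9-C8 to stay long and lag. The forecaster argued that the ketene part would need no orbital distortion. It reasoned that the charge appearing on the way would spread over both carbonyl groups, and it judged the height of the climb from the complex on those grounds. The forecaster concluded that the transition state would be central, with one bond far along and the other only beginning.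

Now the saddle point, which carries a single imaginary frequency of 163i cm-1. How long are the two forming bonds at the top of the pass? The optimised structure has O9-C8 at 2.22 Å at the transition state. The forecast of 2.15 Å for O9-C8 is 0.07 Å shorter than the calculated value and counts as a hit. Its partner in the ring closure stands as C1-O3 at 2.07 Å. The forecast of 1.85 Å for C1-O3 is 0.22 Å shorter than the calculated value. In the finished ring the calculation has O9-C8 at 1.43 Å at the product end of the path and C1-O3 at 1.38 Å. O9-C8 makes up 29% of the stretching of the two forming bonds in the imaginary mode, and C1-O3 makes up 71% of the stretching of the two forming bonds in the imaginary mode.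

What does the step cost? For the energies, barriers are counted from the complex of the two partners; unless something else is named they are given in free energy (low modes after Grimme, 1 atm), in the gas phase, at ωB97X-D/def2-TZVP//B3LYP-D3(BJ)/def2-SVP. With the saddle point and the minima on both sides kept as optimised at B3LYP-D3(BJ)/def2-SVP, the barrier in free energy (low modes after Grimme, 1 atm) above the complex of the two partners in the gas phase comes to 9.4 kcal/mol at B3LYP-D3(BJ)/def2-SVP, 8.8 kcal/mol at PBE0-D3(BJ)/def2-SVP, 10.8 kcal/mol at PBE0-D3(BJ)/def2-TZVP, 13.7 kcal/mol at ωB97M-V/def2-TZVP and 14.2 kcal/mol at ωB97X-D/def2-TZVP. The blind forecast of 15.0 kcal/mol for the barrier in free energy (low modes after Grimme, 1 atm) above the complex of the two partners at ωB97X-D/def2-TZVP//B3LYP-D3(BJ)/def2-SVP in the gas phase lies 0.8 kcal/mol over the calculated value and counts as a hit.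

How much do the two partners have to bend to get there? The electronic distortion energy of partner B at B3LYP-D3(BJ)/def2-SVP in the gas phase, 2.8 kcal/mol, is smaller than that of partner A, 12.6 kcal/mol. Against that stands an electronic interaction energy of -17.3 kcal/mol between the two distorted partners at the transition state at B3LYP-D3(BJ)/def2-SVP in the gas phase. And where does the path end? From complex to ring the calculation has a reaction energy in free energy (low modes after Grimme, 1 atm) between the minima at the two ends of the path at ωB97X-D/def2-TZVP//B3LYP-D3(BJ)/def2-SVP in the gas phase that comes to -16.3 kcal/mol.

Next comes the bonding itself. Bond orders are Wiberg bond orders in the IAO basis and charges are IAO charges, at B3LYP-D3(BJ)/def2-SVP. How much charge has moved between the two molecules? Partner A has taken up 0.06 e of charge at the transition state, and partner B has given up 0.06 e of charge at the transition state. What of the bonds inside the partners? The saddle point has a bond order of 1.19 for C5-C2 at the transition state, a bond order of 1.47 for C2-C1 and a bond order of 1.60 for O9-C5. Beside these stand a bond order of 2.05 for O4-C1 and a bond order of 1.71 for C8-O3. The two forming bonds show a bond order of 0.15 for O9-C8 and a bond order of 0.22 for C1-O3. O9-C8 has covered 16% of the way to its product bond order, and C1-O3 has covered 22% of the way to its product bond order. On average the two forming bonds stand at 19% of their change in bond order. The blind forecast that the transition state would be central does not hold: the transition state is early.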